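Two bonds have to be made in `CC(=O)[CH:8]=[N+:2]=[N-:6].Clc1ccccc1C[C:4]#[CH:1]>>CC(=O)[C@@H:8]1[N:2]=[N:6][CH:1]=[C:4]1Cc1ccccc1Cl`: C8-C4 and N6-C1. No bond is drawn as breaking outright. C8-N2 drops to a single bond, and C4-C1 drops to a double bond.

C8 carries the acetyl group and one hydrogen, and N6 is the terminal nitrogen of the chain C8, N2, N6. C1 is the alkyne carbon with the hydrogen; C4 is the alkyne carbon with the methylene link to the chlorinated benzene ring. C8 joins C4 and N6 joins C1, so a ring of five atoms closes: C8, N2, N6, C1, C4.

The step drawn here, read from left to right, is a 1,3-dipolar cycloaddition of a diazo compound to an alkyne.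

What number stands for the barrier of this step? How far does it move with the kind of energy, with the level, and with a solvent continuum?

At the saddle point the reacting atoms form a ring of five atoms, and the carbonyl group on C8 is s-trans. The level is ωB97M-V/def2-TZVP//B3LYP-D3(BJ)/def2-SVP in the gas phase, the energies are given in electronic energy and a barrier is counted from the separated molecules, unless something else is named. How high does this saddle point stand? The calculation finds a barrier that comes to 18.3 kcal/mol in electronic energy above the separated molecules at ωB97M-V/def2-TZVP//B3LYP-D3(BJ)/def2-SVP in the gas phase.

Does that height stay put when the kind of energy changes? With zero-point energy counted, the step shows a barrier that comes to 19.7 kcal/mol in electronic energy with zero-point energy above the separated molecules at ωB97M-V/def2-TZVP//B3LYP-D3(BJ)/def2-SVP in the gas phase. Enthalpy brings a barrier that comes to 19.1 kcal/mol in enthalpy above the separated molecules at ωB97M-V/def2-TZVP//B3LYP-D3(BJ)/def2-SVP in the gas phase.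

What happens in free energy? Two choices remain open here, the treatment of the low modes and the standard state. The harmonic treatment gives a barrier that comes to 33.1 kcal/mol in free energy (harmonic, 1 atm) above the separated molecules at ωB97M-V/def2-TZVP//B3LYP-D3(BJ)/def2-SVP in the gas phase. The treatment after Grimme gives a barrier that comes to 33.9 kcal/mol in free energy (low modes after Grimme, 1 atm) above the separated molecules at ωB97M-V/def2-TZVP//B3LYP-D3(BJ)/def2-SVP in the gas phase.

The standard state of a free energy for dissolved species is the reference concentration at which each species is counted. Which values belong to that reference? The harmonic treatment now gives a barrier that comes to 31.2 kcal/mol in free energy (harmonic, 1 M) above the separated molecules at ωB97M-V/def2-TZVP//B3LYP-D3(BJ)/def2-SVP in the gas phase. The treatment after Grimme gives a barrier that comes to 32.0 kcal/mol in free energy (low modes after Grimme, 1 M) above the separated molecules at ωB97M-V/def2-TZVP//B3LYP-D3(BJ)/def2-SVP in the gas phase.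

What do other levels make of the same geometries? The barrier in electronic energy above the separated molecules in the gas phase, always with the saddle point and the minima on both sides as optimised at B3LYP-D3(BJ)/def2-SVP, comes to 12.9 kcal/mol at B3LYP-D3(BJ)/def2-SVP, 11.6 kcal/mol at B3LYP-D3(BJ)/6-31G(d), 12.7 kcal/mol at PBE0-D3(BJ)/def2-SVP and 18.3 kcal/mol at ωB97M-V/def2-TZVP. Taken one at a time, with B3LYP-D3(BJ)/def2-SVP as the reference, B3LYP-D3(BJ)/6-31G(d)//B3LYP-D3(BJ)/def2-SVP gives a barrier, counted from the separated molecules, that is 1.3 kcal/mol lower, in electronic energy in the gas phase. Beside it, with B3LYP-D3(BJ)/def2-SVP as the reference, PBE0-D3(BJ)/def2-SVP//B3LYP-D3(BJ)/def2-SVP moves the barrier, counted from the separated molecules, by no more than 0.2 kcal/mol, in electronic energy in the gas phase: the two values count as about the same.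

What does a solvent continuum do to the barrier? The barrier, counted from the separated molecules, rises by 3.3 kcal/mol on the way from the gas phase into a conductor-like polarizable continuum model of acetonitrile, at B3LYP-D3(BJ)/def2-SVP, in electronic energy, and the barrier, counted from the separated molecules, rises by 2.8 kcal/mol on the way from the gas phase into the SMD (solvation model based on density) continuum model of acetonitrile, at B3LYP-D3(BJ)/def2-SVP, in electronic energy. Next, the barrier, counted from the separated molecules, rises by 1.8 kcal/mol on the way from the gas phase into a conductor-like polarizable continuum model of toluene, at B3LYP-D3(BJ)/def2-SVP, in electronic energy, and the barrier, counted from the separated molecules, rises by 1.8 kcal/mol on the way from the gas phase into the SMD (solvation model based on density) continuum model of toluene, at B3LYP-D3(BJ)/def2-SVP, in electronic energy.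

Where does the step lead? It ends in the ring of `CC(=O)[C@@H]1N=NC=C1Cc1ccccc1Cl`. The step has a reaction energy that comes to -40.1 kcal/mol in electronic energy between the minima at the two ends of the path at B3LYP-D3(BJ)/def2-SVP in the gas phase. It has a reaction energy that comes to -43.5 kcal/mol in electronic energy between the minima at the two ends of the path at ωB97M-V/def2-TZVP//B3LYP-D3(BJ)/def2-SVP in the gas phase.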